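`C[S@@:1](=O)[O:7][CH2:2][C:4]#[C:9]c1ccc(Cl)cc1`

C9-S1 has to be made and C2-O7 has to be broken in `C[S@@:1](=O)[O:7][CH2:2][C:4]#[C:9]c1ccc(Cl)cc1>>C[S@@:1](=O)(=[O:7])[C:9](c1ccc(Cl)cc1)=[C:4]=[CH2:2]`. As drawn, from left to right, this step is a [2,3] rearrangement of a propargyl sulfinate to an allenyl sulfone.

Left side, the sulfinate. S1 carries a methyl group, one doubly bonded oxygen with no label, and O7, which is singly bonded to S1 and links it to the methylene carbon C2. C2 is joined to C4, and C4 is triply bonded to C9. C9 carries a para-chlorophenyl ring.

Right side, the sulfone. S1 carries the methyl group and two doubly bonded oxygens, O7 being one of them, and its fourth neighbour is C9. C2, C4 and C9 make up an allene: C2 is the methylene end, C4 is the middle carbon with no substituent, and C9 is the other end, holding the para-chlorophenyl ring and S1.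

Beyond the bond that is new and the bond that is gone, three drawn bonds change. O7-S1 rises to a double bond, C4-C2 rises to a double bond, and C9-C4 drops from a triple to a double bond.

By reaction energy is meant the difference between the reactant and the product, each at its lowest located minimum; only the level of the energy changes: the geometries are those of B3LYP-D3(BJ)/def2-SVP; the comparison is of electronic energies in the gas phase. The reaction energy of this step is 6.0 kcal/mol at B3LYP/def2-SVP, 1.8 kcal/mol at B3LYP-D3(BJ)/def2-SVP: the reaction energy shifts by -4.2 kcal/mol. Among the 78 steps counted for this class, the same change of level shifts the reaction energy by -2.6 kcal/mol in the median, by -4.3 kcal/mol to -0.1 kcal/mol in eight of ten; this step is among those counted and lies inside that span. As to a further step of the class, its reaction energy at B3LYP/def2-SVP less 2.6 kcal/mol stands for the one at B3LYP-D3(BJ)/def2-SVP; the margin is 2.5 kcal/mol, that span's farthest reach from its median; the margin is on the shift between the two levels alone, not on how accurate either level is. Applied to this step, the rule turns 6.0 kcal/mol into 3.4 kcal/mol (less 2.6 kcal/mol); the calculation at B3LYP-D3(BJ)/def2-SVP has 1.8 kcal/mol; 1.6 kcal/mol apart, inside the margin. Oxidised sulfur needs a larger basis than def2-SVP. With the geometries unchanged, a better level, ωB97M-V/def2-TZVP, gives this step a reaction energy of -10.8 kcal/mol. In electronic energy the step is therefore downhill, not uphill.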